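`C[C:2]([CH:8]=[CH2:4])=[CH2:3].N#CCOC(=O)[CH:9]=[CH2:5]`

Change one group on C2 of a diene, keep the partner as it is, and which other quantity of the reaction goes along with the barrier? That is today's question, and you can make a good start on it with nothing but the drawings.

Take the methyl case as your template: `C[C:2]([CH:8]=[CH2:4])=[CH2:3].N#CCOC(=O)[CH:9]=[CH2:5]>>C[C:2]1=[CH:8][CH2:4][C@H:9](C(=O)OCC#N)[CH2:5][CH2:3]1`. The diene is `[CH2:4]=[CH:8][C:2](=[CH2:3])C`. The partner, in all five cases, is `[CH2:5]=[CH:9]C(=O)OCC#N`, an ester whose alcohol part ends in a cyano group. What has to happen between these two molecules? Trace the labels with me. C4 and C3 are the two methylene ends of the diene. On the partner, C9 bears the ester group and C5 is the methylene end.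

Two bonds form: C4-C9 is a new bond, and C3-C5 is a new bond. In the same step, C8-C2 rises to a double bond. C4-C8 drops to a single bond, C2-C3 drops to a single bond, and C9-C5 drops to a single bond. No bond breaks outright. At the transition state the reacting atoms form a ring of six atoms, in every member of the series. The drawn product is a ring of six carbons, with its one double bond between C2 and C8 and the ester group on C9.

What differs from member to member? One thing only: the group on C2. Where does that group sit relative to the reacting atoms? C2 is itself one of the six atoms of the ring. C3 is its direct neighbour, and C4 is two bonds away from it, by way of C8. Every member uses these same labels, and you can therefore compare C4-C9 and C3-C5 straight across the series.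

Now sort the dienes by the atom attached to C2. In `[CH2:4]=[CH:8][C:2](=[CH2:3])C` and `[CH2:4]=[CH:8][C:2](=[CH2:3])C(F)(F)F` that atom is a carbon, bearing three hydrogens in the methyl member and three fluorines in the trifluoromethyl member. In `[CH2:4]=[CH:8][C:2](=[CH2:3])F`, `[CH2:4]=[CH:8][C:2](=[CH2:3])Br` and `[CH2:4]=[CH:8][C:2](=[CH2:3])Cl` a halogen atom stands directly on C2. That gives you two groups, a carbon group and a halogen group, on one and the same position.

How high is the climb in each case? A word on the convention here: barriers are counted from the separated molecules; unless something else is named they are given in electronic energy, in the gas phase, at ωB97M-V/def2-TZVP//B3LYP-D3(BJ)/def2-SVP. Put methyl and fluoro side by side, and in the calculation the barrier in electronic energy above the separated molecules at ωB97M-V/def2-TZVP//B3LYP-D3(BJ)/def2-SVP in the gas phase for the fluoro member, 15.2 kcal/mol, is higher than that for the methyl member, 13.6 kcal/mol. Next in line, the computed climb comes to a barrier for the trifluoromethyl member of 13.3 kcal/mol in electronic energy above the separated molecules at ωB97M-V/def2-TZVP//B3LYP-D3(BJ)/def2-SVP in the gas phase. Then look at the remaining pair of halogens: the barrier in electronic energy above the separated molecules at ωB97M-V/def2-TZVP//B3LYP-D3(BJ)/def2-SVP in the gas phase for the bromo member, 14.2 kcal/mol, and that for the chloro member, 14.3 kcal/mol, are about the same. Across the whole series you are dealing with a range of 1.9 kcal/mol between the lowest and the highest value of the barrier in electronic energy above the separated molecules at ωB97M-V/def2-TZVP//B3LYP-D3(BJ)/def2-SVP in the gas phase in the series.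

So what else changes along the series? Ask about one quantity at a time, and begin with the overall energy of the ring closure. For the methyl diene the calculation arrives at a reaction energy for the methyl member of -47.4 kcal/mol in electronic energy between the separate, relaxed molecules of the two sides at ωB97M-V/def2-TZVP//B3LYP-D3(BJ)/def2-SVP in the gas phase. Beside it stands a reaction energy for the fluoro member of -47.1 kcal/mol in electronic energy between the separate, relaxed molecules of the two sides at ωB97M-V/def2-TZVP//B3LYP-D3(BJ)/def2-SVP in the gas phase. Write down next to these a reaction energy for the trifluoromethyl member of -50.5 kcal/mol in electronic energy between the separate, relaxed molecules of the two sides at ωB97M-V/def2-TZVP//B3LYP-D3(BJ)/def2-SVP in the gas phase. Then comes a reaction energy for the bromo member of -48.4 kcal/mol in electronic energy between the separate, relaxed molecules of the two sides at ωB97M-V/def2-TZVP//B3LYP-D3(BJ)/def2-SVP in the gas phase. Complete your list with a reaction energy for the chloro member of -47.9 kcal/mol in electronic energy between the separate, relaxed molecules of the two sides at ωB97M-V/def2-TZVP//B3LYP-D3(BJ)/def2-SVP in the gas phase. Keep that list next to your barriers and read the two against each other yourself.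

Now go to the saddle point itself, with one note on the yardstick: bond orders are Wiberg bond orders in the IAO basis, at B3LYP-D3(BJ)/def2-SVP. Which of the two new bonds has come further? Begin with the distances. The optimised structures have 2.56 Å for C4-C9 and 2.04 Å for C3-C5 at the transition state of the methyl member, then 2.56 Å for C4-C9 and 2.05 Å for C3-C5 at the transition state of the fluoro member, and 2.52 Å for C4-C9 and 2.09 Å for C3-C5 at the transition state of the trifluoromethyl member. The two remaining structures have 2.55 Å for C4-C9 and 2.06 Å for C3-C5 at the transition state of the bromo member, and 2.55 Å for C4-C9 and 2.05 Å for C3-C5 at the transition state of the chloro member. What about the bond orders? Take two members, one for each extreme of what stands on C2 among the carbon groups: at the transition state of the methyl member, C3-C5 is further along than C4-C9. Likewise, C3-C5 is further along than C4-C9 at the transition state of the trifluoromethyl member.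

How evenly do the two new bonds change? One figure per member answers that. The calculation has a synchronicity of 0.63 at the transition state of the methyl member, a synchronicity of 0.63 at the transition state of the fluoro member and a synchronicity of 0.70 at the transition state of the trifluoromethyl member. For the remaining pair you can read off a synchronicity of 0.65 at the transition state of the bromo member and a synchronicity of 0.64 at the transition state of the chloro member.

One last question: where on the path does the saddle point stand? The transition state is early in all five members. Put a figure on that for the two carbon groups: on average the two forming bonds stand at 34% of their change in bond order at the transition state of the methyl member, and on average the two forming bonds stand at 34% of their change in bond order at the transition state of the trifluoromethyl member.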